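Start with what is drawn. In `CC(C)/[CH:4]=[S+:7]/[O-:1]`, C4 carries an isopropyl group and one hydrogen and is double-bonded to S7, which has a formal plus charge; O1 sits on S7 with a formal minus charge. In `C[C:2](C(F)F)=[CH2:9]`, the double bond runs between C2 and C9. C2 carries a methyl group and a difluoromethyl group, and C9 is a bare methylene end. The product is always a five-membered ring of C4, S7, O1, C2 and C9.

The fork is about which alkene end goes where, and two bonds form on every path. In the carbon orientation, `CC(C)/[CH:4]=[S+:7]/[O-:1].C[C:2](C(F)F)=[CH2:9]>>CC(C)[C@H:4]1[S:7][O:1][CH2:9][C@:2]1(C)C(F)F`, C4-C2 forms and O1-C9 forms: the substituted carbon C2 lands at carbon. In the oxygen orientation, `CC(C)/[CH:4]=[S+:7]/[O-:1].C[C:2](C(F)F)=[CH2:9]>>CC(C)[C@@H:4]1[S:7][O:1][C@@:2](C)(C(F)F)[CH2:9]1`, C4-C9 forms and O1-C2 forms: C2 lands at oxygen. Either way C4-S7 drops to a single bond and C2-C9 drops to a single bond. Each orientation also comes under two names. The carbon orientation gives `CC(C)[C@H]1SOC[C@]1(C)C(F)F` as endo and `CC(C)[C@@H]1SOC[C@]1(C)C(F)F` as exo. The oxygen orientation gives `CC(C)[C@H]1C[C@](C)(C(F)F)OS1` as endo and `CC(C)[C@H]1C[C@@](C)(C(F)F)OS1` as exo.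

The forecaster reasoned that a C4-C2 bond would tie a carbon carrying isopropyl to a carbon becoming quaternary, the worst pairing on offer. It expected that C4 would meet the open methylene C9 with less trouble and that the small O1 would reach C2. The forecaster thought that C2 would tolerate developing positive character, given its methyl group. It reasoned, mistakenly, that exo would keep the isopropyl group away from the groups on C2; endo or exo, the isopropyl group ends up cis to one of those two groups. On that mistaken premise, an endo penalty should be largest on the carbon paths, with C4 bonded directly to C2. The forecaster expected that the barriers would rise in the order exo at oxygen, endo at oxygen, exo at carbon, endo at carbon.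

What follows is electronic energy at ωB97M-V/def2-TZVP on geometries from B3LYP-D3(BJ)/def2-SVP in the gas phase wherever nothing else is named, with each barrier counted from the separated molecules. The blind forecast that the barriers would rise in the order the exo substituted carbon at oxygen path, the endo substituted carbon at oxygen path, the exo substituted carbon at carbon path and the endo substituted carbon at carbon path holds as far as the calculation tells them apart: in rising order of the barrier in electronic energy above the separated molecules at ωB97M-V/def2-TZVP//B3LYP-D3(BJ)/def2-SVP in the gas phase: the endo substituted carbon at oxygen path, 16.3 kcal/mol, and the exo substituted carbon at oxygen path, 16.9 kcal/mol, about the same; the exo substituted carbon at carbon path, 21.9 kcal/mol, and the endo substituted carbon at carbon path, 22.0 kcal/mol, about the same.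

Take the oxygen pair now: the barrier in electronic energy above the separated molecules at ωB97M-V/def2-TZVP//B3LYP-D3(BJ)/def2-SVP in the gas phase of the endo substituted carbon at oxygen path and that of the exo substituted carbon at oxygen path lie 0.6 kcal/mol apart, which counts as about the same. The endo substituted carbon at oxygen path and the exo substituted carbon at oxygen path lie too close to name a winner. Across the fork, the barrier in electronic energy above the separated molecules at ωB97M-V/def2-TZVP//B3LYP-D3(BJ)/def2-SVP in the gas phase of the endo substituted carbon at oxygen path lies 5.7 kcal/mol below that of the endo substituted carbon at carbon path. Its exo neighbour gives a second comparison: the barrier in electronic energy above the separated molecules at ωB97M-V/def2-TZVP//B3LYP-D3(BJ)/def2-SVP in the gas phase of the endo substituted carbon at oxygen path lies 5.6 kcal/mol below that of the exo substituted carbon at carbon path. The series as a whole spans a range of 5.7 kcal/mol between the lowest and the highest value of the barrier in electronic energy above the separated molecules at ωB97M-V/def2-TZVP//B3LYP-D3(BJ)/def2-SVP in the gas phase in the series. For later reference I also note a barrier of 9.8 kcal/mol in electronic energy above the separated molecules at B3LYP-D3(BJ)/def2-SVP in the gas phase on the endo substituted carbon at carbon path and a barrier of 9.5 kcal/mol in electronic energy above the separated molecules at B3LYP-D3(BJ)/def2-SVP in the gas phase on the exo substituted carbon at carbon path. For the oxygen orientation the matching entries are a barrier of 4.8 kcal/mol in electronic energy above the separated molecules at B3LYP-D3(BJ)/def2-SVP in the gas phase on the endo substituted carbon at oxygen path and a barrier of 5.2 kcal/mol in electronic energy above the separated molecules at B3LYP-D3(BJ)/def2-SVP in the gas phase on the exo substituted carbon at oxygen path.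

Now the transition states, where on every path the reacting atoms form a ring of five atoms. Bond orders are Wiberg bond orders in the IAO basis, at B3LYP-D3(BJ)/def2-SVP. Take the carbon orientation first. The endo structure has C4-C2 at 2.32 Å and O1-C9 at 2.03 Å at the transition state of the endo substituted carbon at carbon path. There, C4-C2 has made 36% of its change in bond order, and O1-C9 has made 40% of its change in bond order. O1-C9 and C4-C2 are about equally far along at the transition state of the endo substituted carbon at carbon path. The exo counterpart has C4-C2 at 2.31 Å and O1-C9 at 2.04 Å at the transition state of the exo substituted carbon at carbon path. Its bond orders read C4-C2 has made 36% of its change in bond order, and O1-C9 has made 40% of its change in bond order. At the transition state of the exo substituted carbon at carbon path, O1-C9 and C4-C2 are about equally far along.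

Over to the oxygen orientation. The endo structure has C4-C9 at 2.17 Å and O1-C2 at 2.28 Å at the transition state of the endo substituted carbon at oxygen path. On that path, C4-C9 has made 40% of its change in bond order, and O1-C2 has made 26% of its change in bond order. The exo structure has C4-C9 at 2.17 Å and O1-C2 at 2.25 Å at the transition state of the exo substituted carbon at oxygen path. Here, C4-C9 has made 40% of its change in bond order, and O1-C2 has made 26% of its change in bond order. For all of them in one line, the transition state is early in all four paths.

Now the reaction energies, from the separate molecules to each ring. In rising order of the reaction energy in electronic energy between the separate, relaxed molecules of the two sides at ωB97M-V/def2-TZVP//B3LYP-D3(BJ)/def2-SVP in the gas phase: the endo substituted carbon at oxygen path, -38.4 kcal/mol, and the exo substituted carbon at oxygen path, -37.5 kcal/mol, about the same; the endo substituted carbon at carbon path, -33.2 kcal/mol, and the exo substituted carbon at carbon path, -32.6 kcal/mol, about the same. Does the reaction energy go along with the barrier here? Among the four paths, in every pair that differs in both, the lower barrier in electronic energy above the separated molecules at ωB97M-V/def2-TZVP//B3LYP-D3(BJ)/def2-SVP in the gas phase goes with the lower reaction energy between the separate, relaxed molecules of the two sides. The calculated paths are named endo and exo by the alkene's methyl group. The more usual naming goes by its difluoromethyl group, and swaps the two words. So wherever the forecast reasons from that group, its exo is the path called endo in the results, and its endo the path called exo, and the verdicts on it should be read with that swap.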